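Let us start with what the forecaster could see, and what it could see nothing of. It had the two drawn structures, `NC(=O)CCCO` on the left and `N[C@]1(O)C[C@H]1CO` on the right, the list of bonds that change, and the method. It had no energy, no geometry and no frequency. With labels on the board the step reads `N[C:7](C[CH2:1]CO)=[O:2]>>N[C@:7]1([OH:2])C[C@H:1]1CO`.

We can all read the bookkeeping off the drawing. C1 is a methylene carbon that carries the hydroxymethyl group, and one further carbon stands between it and the amide carbon C7. C1-H1 breaks. O2-H1 forms. C7-C1 forms, so a ring of three carbons closes, and C7 ends up bearing both the amino group and the new hydroxyl group. The drawn double bond C7-O2 drops to a single bond. The four reacting atoms C7, O2, H1 and C1 make up a ring of four atoms at the saddle point.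

Now the forecaster's chain of thought. The forecaster reasoned that a hydrogen shift across four centres, coupled to the making of a carbon-carbon bond, would be orbitally awkward and should carry a very high barrier. It thought that the amide nitrogen would make C7 a reluctant partner for a saturated carbon, so the carbonyl should have to be taken apart before the ring could close. The forecaster judged that the small ring with two heteroatoms on one carbon would lie well above the open chain in energy. The forecaster inferred that the saddle point should therefore look like the product. It expected the two carbons to have drawn close already, and it expected H1 to stand closer to oxygen than to carbon while still in flight.

Then we turn to the geometry. The calculation gives 2.21 Å for C7-C1 and 1.00 Å for O2-H1 and 2.17 Å for C1-H1 at the transition state. For a yardstick at the far end we have C7-C1 measuring 1.51 Å at the product end of the path and O2-H1 measuring 0.97 Å. To put bonding behind these distances we need a convention: bond orders are Wiberg bond orders in the IAO basis and charges are IAO charges. On that footing the calculation finds O2-H1 with a bond order of 0.72 at the transition state, then C1-H1 with a bond order of 0.10 and C7-C1 with a bond order of 0.26. As for the sequence, along the path C7-C1 lags behind O2-H1, and along the path C1-H1 and O2-H1 change together. The charges tell where the electrons of the old bond sit meanwhile: the calculation gives C1 with a charge of -0.23 e at the reactant end of the path, against C1 with a charge of -0.47 e at the transition state. The vibration that carries the molecule over the top comes out as a single imaginary frequency of 344i cm-1, and of the stretching of the three forming and breaking bonds in the imaginary mode, C1-H1 makes up 91%.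

Only now do we ask how high the pass lies. A word on the energies: what follows is electronic energy at B3LYP-D3(BJ)/def2-SVP in the gas phase wherever nothing else is named, with each barrier counted from the minimum at the reactant end of the path. The calculation gives a barrier of 79.4 kcal/mol in electronic energy above the minimum at the reactant end of the path at B3LYP-D3(BJ)/def2-SVP in the gas phase. The product side comes with a reaction energy of 40.9 kcal/mol in electronic energy between the minima at the two ends of the path at B3LYP-D3(BJ)/def2-SVP in the gas phase.

That leaves the guesses, one at a time. On the height: the blind forecast of 78.0 kcal/mol for the barrier in electronic energy above the minimum at the reactant end of the path at B3LYP-D3(BJ)/def2-SVP in the gas phase came out 1.4 kcal/mol too low, which counts as a hit. On the ring-closing distance: the blind forecast of 2.15 Å for C7-C1 at the transition state came out 0.06 Å too short, which counts as a hit. On the hydrogen and its new partner: the forecast of 1.35 Å for O2-H1 came out 0.35 Å too long. On the place of the saddle point along the path: the blind forecast that the transition state would be late holds: the saddle point is late.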